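`Clc1ccc(/[CH:6]=[S+:8]/[O-:5])cc1.N#CC[C:4]#[CH:9]`

Two new bonds have to be made: C6-C9 forms between the carbon of the sulfur-bearing reactant and the hydrogen-bearing end of the triple bond, and O5-C4 forms between the oxygen of that same reactant and the substituted end of the triple bond. No bond is drawn as broken outright. C6-S8 drops to a single bond, and C9-C4, a triple bond in the reactant, becomes a double bond. O5 and S8 are drawn singly bonded on both sides of the arrow.

The sulfur-bearing reactant, `Clc1ccc(/[CH:6]=[S+:8]/[O-:5])cc1`, is a chain of three atoms, C6, S8 and O5. The drawing places a positive formal charge on S8 and a negative one on O5. C6 carries one hydrogen and a para-chlorophenyl group, and that aryl group stands trans to O5 across the C6-S8 double bond. The other reactant, `N#CC[C:4]#[CH:9]`, has a hydrogen on C9. On C4 it has a cyanomethyl group, a methylene joined to a cyano group.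

The product, `N#CC[C:4]1=[CH:9][C@H:6](c2ccc(Cl)cc2)[S:8][O:5]1`, is uncharged as drawn and contains a ring of five atoms, running from C4 through C9, C6, S8 and O5 and back to C4. Each group stays on the atom that carried it. The cyanomethyl group sits on C4, which now bears O5 and is double-bonded to C9. C9 keeps its hydrogen. The para-chlorophenyl group and the hydrogen sit on C6, now a stereocentre between C9 and S8. The cyano group and the chlorine are outside the ring, and neither has a bond that changes.

As drawn, this reaction is a 1,3-dipolar cycloaddition of a sulfine (a thiocarbonyl oxide) to an alkyne; a card of that class is counted over 44 such reactions that we have computed ourselves, each with a path that joins its two ends; all of them are computed here along the path that bonds the substituted carbon of the alkyne to the oxygen end of the dipole, and vary in the group trans to the oxygen on the thiocarbonyl S-oxide's hydrogen-bearing carbon and in the group on the triple bond. A barrier counts from the separated molecules; all energies are electronic, at ωB97M-V/def2-TZVP//B3LYP-D3(BJ)/def2-SVP in the gas phase. On the card the middle eight tenths of the barriers run from 15.9 kcal/mol to 20.4 kcal/mol, around a median of 17.9 kcal/mol. Tried on its own members, each left out in turn, the median of the others misses the calculated barrier by 1.3 kcal/mol on the mean; 75% of these estimates lie within two kcal/mol. For this reaction the estimate, the median of the other members, is 18.0 kcal/mol. The calculation gives a barrier of 16.3 kcal/mol. This barrier lies inside the span in which eight of ten of the card's barriers lie. The estimate came out 1.7 kcal/mol too high, a miss about as large as the card's mean error of 1.3 kcal/mol. At the saddle point, for C6-C9 eight of ten of the card's reactions have 2.06 Å to 2.24 Å, the card estimates 2.09 Å, and the calculation gives 2.18 Å; for O5-C4 eight of ten of the card's reactions have 2.13 Å to 2.42 Å, the card estimates 2.36 Å, and the calculation gives 2.16 Å. As judged by how far its bonds have changed, the saddle point is early.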